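The forecaster thought on seeing the two structures that the change would be orbitally unfavourable. The reaction as drawn is `C=[C:7](C)[C:3](=O)O.N/[CH:5]=[CH:1]\N>>C=[C:7](C)[CH:1](N)[CH:5](N)[C:3](=O)O`. Partner A is `C=[C:7](C)[C:3](=O)O`, which bears C3 and C7, and partner B is `N/[CH:5]=[CH:1]\N`, which bears C1 and C5. In partner A the carboxyl carbon C3 is bonded to C7, and C7 also carries a methyl group and a terminal methylene. Partner B is a two-carbon alkene with an amino group on each of C1 and C5. In the product C3 is bonded to C5 and C7 is bonded to C1, while C1 and C5 each keep their amino group and remain joined. Two bonds form, C3-C5 and C7-C1; C3-C7 breaks, and C1-C5 drops to a single bond. The carboxyl group thereby passes from one carbon skeleton to the other, and C7 stays an alkene carbon. The reacting atoms make a ring of four atoms at the transition state.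

The forecaster reasoned that a sigma bond adding across a pi bond through four centres would be costly. It judged that the substituents would soften this cost without changing the nature of the step. The forecaster expected both C1 and C5 to be rich in electrons and C3 to be electrophilic as a carbonyl carbon. It reasoned that C5 would attack C3 as a nucleophile and that this attack would loosen C3-C7. C3-C5 should therefore be short and largely formed at the saddle point. The forecaster argued that C7-C1 should be clearly longer because C7 would have to take up electron density as C3 departs and hand it on to C1. It judged C7 a poor acceptor for that charge. The forecaster concluded that the pairing of the two partners would bring the barrier below that of a bare insertion. It reasoned that the overall change would be near thermoneutral or mildly exothermic. The forecaster expected both forming bonds to be partly made and the breaking bond partly gone, with the transition state sitting centrally.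

The height of the climb is the first question for the calculation, and energies are given in electronic energy at ωB97M-V/def2-TZVP//B3LYP-D3(BJ)/def2-SVP in the gas phase, unless something else is named, and a barrier is counted from the separated molecules. The barrier in electronic energy above the separated molecules in the gas phase, always with the saddle point and the minima on both sides as optimised at B3LYP-D3(BJ)/def2-SVP, comes to 52.7 kcal/mol at B3LYP-D3(BJ)/def2-SVP, 57.1 kcal/mol at M06-2X/def2-TZVP and 56.1 kcal/mol at ωB97M-V/def2-TZVP. The blind forecast of 56.0 kcal/mol for the barrier in electronic energy above the separated molecules at ωB97M-V/def2-TZVP//B3LYP-D3(BJ)/def2-SVP in the gas phase lies 0.1 kcal/mol under the calculated value and counts as a hit. The energy spent on reshaping each molecule comes next, and the electronic distortion energy of partner A at B3LYP-D3(BJ)/def2-SVP in the gas phase, 67.6 kcal/mol, is larger than that of partner B, 28.0 kcal/mol. The 67.6 kcal/mol of electronic energy to distort partner A, the 28.0 kcal/mol of electronic energy to distort partner B and the electronic interaction energy of -42.9 kcal/mol between them add up to the barrier of 52.7 kcal/mol in electronic energy above the separated molecules at B3LYP-D3(BJ)/def2-SVP in the gas phase. Among the frontier orbitals, partner B offers the HOMO of partner B at -5.0 eV at B3LYP-D3(BJ)/def2-SVP and partner A offers the LUMO of partner A at -1.3 eV at B3LYP-D3(BJ)/def2-SVP. Across the pair, the gap from the HOMO of partner B to the LUMO of partner A at B3LYP-D3(BJ)/def2-SVP, 3.6 eV, is smaller than the gap from the HOMO of partner A to the LUMO of partner B at B3LYP-D3(BJ)/def2-SVP, 8.9 eV.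

Now the geometry of the reacting atoms. The optimised structure has a C3-C5 distance of 1.56 Å at the transition state, and the forecast of 2.02 Å for C3-C5 is 0.46 Å longer than the calculated value. For the remaining new bond, the structure has a C7-C1 distance of 2.19 Å. The forecast of 2.32 Å for C7-C1 is 0.13 Å longer than the calculated value and counts as a hit. The bond that breaks runs from a C3-C7 distance of 1.50 Å at the reactant end of the path to a C3-C7 distance of 1.81 Å at the transition state.

How far each bond has come needs a scale, and the bond orders are of Wiberg's kind, in the IAO basis and the charges are IAO charges, at B3LYP-D3(BJ)/def2-SVP. On that scale the structure carries C3-C5 with a bond order of 0.87 at the transition state, C7-C1 with a bond order of 0.27 and C3-C7 with a bond order of 0.59. The drawn double bond of partner B appears as C1-C5 with a bond order of 0.96. Charge moves between the molecules as well: partner B has given up 0.52 e of charge at the transition state, and partner A has taken up 0.52 e of charge at the transition state. Expressed as progress, C3-C5 stands at 91% of its change in bond order at the transition state, C7-C1 stands at 27% of its change in bond order and C3-C7 stands at 40% of its change in bond order. At the transition state, C3-C5 is further along than C7-C1, and at the transition state, C3-C7 is less advanced than C3-C5. As for the sequence, along the path C3-C5 changes before C7-C1, and along the path C3-C5 changes before C3-C7. Along the path the bonds change in one stage. On average the three forming and breaking bonds stand at 53% of their change in bond order at the transition state, and the blind forecast that the transition state would be central holds: the transition state is central.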